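Note to self: start at the reactant end of the path, where every bond is still as drawn on the left, with the ketene `O=[C:2]=[CH2:9]` and the alkyne `CO[C:5]#[C:7]C` as two separate molecules. The whole step as drawn is `O=[C:2]=[CH2:9].CO[C:5]#[C:7]C>>CO[C:5]1=[C:7](C)[C:2](=O)[CH2:9]1`. As drawn, from left to right, this step is a [2+2] cycloaddition of a ketene with an alkyne to a cyclobutenone.

Go through the reacting atoms one at a time. The ketene is a chain of three heavy atoms: oxygen, then C2, then C9. C2 is the central carbon, double-bonded to the oxygen on one side and to C9 on the other, and it carries no hydrogen. C9 is the methylene end and carries two hydrogens. In the alkyne, C5 and C7 are joined by the triple bond. C5 carries a methoxy group, attached through its oxygen, and C7 carries a methyl group. Neither alkyne carbon has a hydrogen. So the two ends of the triple bond are different, and each bears one substituent.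

Now the bonds. Two bonds form in this step. C9-C5 forms between the methylene end of the ketene and the methoxy-bearing alkyne carbon. C2-C7 forms between the central ketene carbon and the methyl-bearing alkyne carbon. C9-C2 drops to a single bond. C7-C5 drops to a double bond. Neither of these two breaks: each stays in the product as a bond of the ring.

Read round the product: C5 to C7 to C2 to C9 and back to C5. That makes a four-membered ring with carbon atoms alone in it. The carbon-oxygen double bond at C2 is untouched as drawn, so C2 is the ketone carbon of the ring. C5 still has its methoxy group and C7 still has its methyl group, and these two atoms are now the ends of the ring double bond. C9 is still a methylene with its two hydrogens, and it links C2 to C5. Each of the two ring neighbours of C7 is worth noting: C2 with its ketone oxygen on one side, C5 with its methoxy group on the other. No hydrogen moves anywhere in the step.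

Counted from the complex of the two partners, the energies are electronic, at B3LYP-D3(BJ)/def2-SVP in the gas phase; how far a bond has come is measured by the share made of its change in Wiberg bond order from end to end of the path. The step has a barrier of 19.6 kcal/mol and a reaction energy of -49.0 kcal/mol. At the saddle point C9-C5 measures 2.57 Å (bond order 0.21) and C2-C7 measures 1.65 Å (bond order 0.70). 43%: so far, on the mean, the two forming bonds have come at the saddle point; over 44 steps of the class, computed alike, the median is 42%, and the middle eight tenths run from 29% to 46%: this step lies inside that span. Cut in two at their median reaction energy, -40.1 kcal/mol, these steps part so: the more downhill half has its saddle points at a median of 36%, the other half at 45%: in this class the bonds have come less far at the saddle points of the more downhill steps; this step is of the more downhill half. Beside two other classes computed alike, from the most downhill on, each with its median reaction energy and the median of how far the bonds have come at its saddle points: this step's class, 44 steps: -40.1 kcal/mol, 42%; a ring closure of an alpha-diazoimine to a 1,2,3-triazole, 76 steps: -20.9 kcal/mol, 20%; a retro-hetero-Diels-Alder loss of carbon dioxide from a 3,6-dihydro-2-pyranone to a diene, 494 steps: -0.4 kcal/mol, 53%. Over the steps of this step's class the bond in C9-C5's place is the further along at the saddle point in 0 of every 100, the one in C2-C7's place in 98; in 2 the two are level or no call can be made; in this step C2-C7 is the further along. Eight of ten or more of the steps of this step's class keep within 13 points of its median; allow for as much on a next step of the class; less far the more downhill that next step is.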